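On seeing `[H]/[N:2]=[C:7]1/CC1(C)C` and `[NH2:5][CH:1]=O` side by side, the forecaster thought of a transfer of two hydrogen atoms from the amide to the imine. The drawn structures set the terms. In the reactants H1 is bonded to C1 and H5 to N5, both in `O=[CH:1][NH2:5]`, while C7 and N2 share the double bond of `[H]/[N:2]=[C:7]1/CC1(C)C`. In the products the former H1 is bonded to C7 and the former H5 to N2, giving `CC1(C)C[CH:7]1[NH2:2]`, and what remains of the amide is `O=[C:1]=[NH:5]`. Between the two pictures C7-H1 and N2-H5 form, and C1-H1 and N5-H5 break. At the saddle point the reacting atoms C1, H1, C7, N2, H5 and N5 form a ring of six atoms.

The forecaster reasoned that the formyl carbon-hydrogen bond is a strong one and that breaking it should be costly. It reasoned further that both hydrogen atoms would have to be partly transferred at the saddle point, and that the donor would have to flatten toward a cumulene there. The barrier was therefore expected to lie above that of a simple proton transfer. On the energy balance, the forecaster argued that removing two hydrogen atoms from the amide should cost about what saturating the carbon-nitrogen double bond should give back. The forecaster thought that saturating the ring carbon of the three-membered ring would tip this balance slightly toward the products. From so even a balance the forecaster inferred that the transition state should be central. H1 was expected to sit between its two carbon atoms, with the breaking bond stretched and the forming bond somewhat the longer of the two.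

The RGD1 data set gives the saddle point and the energies: electronic energies at B3LYP-D3/TZVP in the gas phase, each side as the set optimised it, each molecule on its own. Ours, on the set's geometries, are the bond orders (Wiberg, IAO basis) and the IAO charges, at B3LYP-D3(BJ)/def2-SVP. The set assigned the saddle point to this reaction with a trained classifier, and it reports no path followed from it at a DFT level.

The geometry comes first, and within it the hydrogen atom between the two carbon atoms. The optimised saddle point has C7-H1 at 1.63 Å at the transition state. The forecast of 1.48 Å for C7-H1 came out 0.15 Å too short, which counts as a hit. On the donor side of the same hydrogen atom, the structure shows C1-H1 at 1.21 Å. For this bond, the forecast of 1.36 Å for C1-H1 came out 0.15 Å too long, which counts as a hit. The other hydrogen atom, H5, stands between the two nitrogen atoms, with N2-H5 at 1.14 Å and N5-H5 at 1.50 Å.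

Lengths alone do not say what share of its change each bond has made, and the bond orders address that question. For the pair of bonds at H1: C7-H1 has made 25% of its change in bond order, and C1-H1 has made 26% of its change in bond order. At the transition state, C1-H1 and C7-H1 are about equally far along. For the pair at H5: N2-H5 has made 65% of its change in bond order at the transition state, and N5-H5 has made 67% of its change in bond order. Setting the forming bonds against each other, at the transition state, N2-H5 is further along than C7-H1; among the breaking bonds, at the transition state, N5-H5 is further along than C1-H1. The two bonds of the heavy-atom frame that change their order appear as N5-C1 with a bond order of 1.54 at the transition state and C7-N2 with a bond order of 1.47. Over all four bonds to hydrogen, the four forming and breaking bonds have made 46% of their change in bond order on average. As to where the saddle point stands between the two sides, the blind forecast that the transition state would be central holds: this is a central transition state.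

The energies remain. Between reactants and products the data set has a -13.3 kcal/mol reaction energy. At this level, the reaction lies further downhill than the nearly even balance that the forecaster expected. The back reaction faces a reverse barrier of 44.8 kcal/mol above the separate products. In the forward direction the calculation finds a barrier of 31.5 kcal/mol above the separate reactants. The blind forecast of 38.0 kcal/mol for the barrier came out 6.5 kcal/mol too high.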